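On the left of `CCC(=O)/[CH:8]=[CH:4]/[CH2:7][B:9]1OCCO1>>CCC(=O)[C@@H:8]([CH:4]=[CH2:7])[B:9]1OCCO1`, a ketone sits on one end of a carbon-carbon double bond, and a boron group sits on the methylene carbon next to the other end. The step drawn here, read from left to right, is a 1,3-borotropic shift of an allylboron compound.

The ketone is an ethyl ketone: its carbonyl carbon bears an ethyl group and is bonded directly to C8. C8 carries one hydrogen and is double-bonded to C4, which also carries one hydrogen, and the two chains on that double bond are drawn trans. C4 is bonded to C7, a methylene carbon with two hydrogens, and C7 holds B9. The boron group is a five-membered ring made of boron, two oxygens and two carbons, and each of those ring carbons is a methylene group. Boron has three bonds in the drawing: two to the ring oxygens and one to carbon. That ring comes through the step as drawn with its atoms and bonds intact, and so does the ethyl ketone.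

B9-C7 breaks and B9-C8 forms, so the boron group ends up on the carbon that bears the ketone. C7-C4 rises to a double bond, and C4-C8 drops to a single bond. The hydrogens stay on the carbons that held them. The product `[CH2:7]=[CH:4][C@@H:8]([B:9]1OCCO1)C(=O)CC` has a new terminal vinyl group made of C4 and C7, and C8 now bears the boron ring, the ketone carbonyl, the vinyl group and one hydrogen, which makes it a stereocentre, drawn as one configuration.

The geometries come from B3LYP-D3(BJ)/def2-SVP; the barriers, electronic energies in the gas phase, count from the reactant at its lowest located minimum. This step's barrier is 39.1 kcal/mol at B3LYP-D3(BJ)/def2-SVP and 38.2 kcal/mol at ωB97M-V/def2-TZVP: it moves by -0.9 kcal/mol. Over 47 steps of the class, computed alike, that change has a median of -1.5 kcal/mol; its middle eight tenths run from -2.9 kcal/mol to -0.9 kcal/mol: this step lies at the upper edge of that span. A next step of this class computed alike: its barrier at B3LYP-D3(BJ)/def2-SVP plus the class's median, give or take 1.4 kcal/mol, is what to expect at ωB97M-V/def2-TZVP: it held in eight of ten or more of these steps. This step's own sum, 37.6 kcal/mol, misses its barrier at ωB97M-V/def2-TZVP by 0.6 kcal/mol: within the allowance.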